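Start with what the forecaster could see: the two structures, the bonds that change, the level, the medium and the question asked. What could it not see? Any number from the calculation, whether an energy or a length. The drawing in front of it is this one: `CC[S:2]C.N#Cc1ccc([C:4](=[O:8])[O:9][OH:1])cc1>>CC[S@@:2](C)=[O:1].N#Cc1ccc([C:4]([OH:8])=[O:9])cc1`. The step drawn here, read from left to right, is an oxidation of a sulfide or thiophene at sulfur by a peracid. Partner A is `CC[S:2]C`, which bears S2, and partner B is `N#Cc1ccc([C:4](=[O:8])[O:9][OH:1])cc1`, which bears O1, C4, H1, O8 and O9.

Before you think about energies, read the labels with care. S2 carries an ethyl group and a methyl group. In the other molecule, H1 is bonded to O1, O1 is bonded to O9, and O9 is bonded to the carboxyl carbon C4, whose carbonyl oxygen is O8. A cyano group stands on the ring, para to C4. Which bonds must change? S2-O1 forms and H1-O8 forms, while O1-O9 breaks and O1-H1 breaks.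

So what would you conclude from the drawing alone? The forecaster reasoned that S2 would be a strong nucleophile and would attack O1 along the axis of the weak oxygen-oxygen bond. It reasoned that H1 would be relayed from O1 to O8 in the same event. The forecaster expected the cyano group and the alkyl groups on sulfur to help the reaction along. It judged that the step should be facile and that its barrier should stay modest. For the transition state, the forecaster expected the new sulfur-oxygen contact to be clearly bonding but still beyond the final bond length. H1 should still be attached largely to O1, with a tightened contact to O8. The forecaster reasoned that the oxygen-oxygen bond would be appreciably stretched while the proton would not yet have moved. It concluded that the transition state would be central, neither early nor late.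

Now to the calculation. Throughout, the level is ωB97M-V/def2-TZVP//B3LYP-D3(BJ)/def2-SVP in the gas phase and the energies are given in free energy (low modes after Grimme, 1 M), unless something else is named; a barrier is counted from the complex of the two partners. The path has a single stage, and its saddle point has a single imaginary frequency of 295i cm-1. How high is that saddle point? The calculation gives a 17.5 kcal/mol barrier in free energy (low modes after Grimme, 1 M) above the complex of the two partners at ωB97M-V/def2-TZVP//B3LYP-D3(BJ)/def2-SVP in the gas phase. The blind forecast of 13.0 kcal/mol for the barrier in free energy (low modes after Grimme, 1 M) above the complex of the two partners at ωB97M-V/def2-TZVP//B3LYP-D3(BJ)/def2-SVP in the gas phase came out 4.5 kcal/mol too low. Beside the barrier stands the energy of the whole step, a reaction energy of -53.7 kcal/mol in free energy (low modes after Grimme, 1 M) between the minima at the two ends of the path at ωB97M-V/def2-TZVP//B3LYP-D3(BJ)/def2-SVP in the gas phase.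

Who pays for reaching the saddle point? The electronic distortion energy of partner B at B3LYP-D3(BJ)/def2-SVP in the gas phase, 21.0 kcal/mol, is larger than that of partner A, 0.6 kcal/mol. Between the two distorted partners, the calculation places an electronic interaction energy of -20.5 kcal/mol between the two distorted partners at the transition state at B3LYP-D3(BJ)/def2-SVP in the gas phase. And what about the frontier orbitals? The gap from the HOMO of partner A to the LUMO of partner B at B3LYP-D3(BJ)/def2-SVP, 3.1 eV, is smaller than the gap from the HOMO of partner B to the LUMO of partner A at B3LYP-D3(BJ)/def2-SVP, 9.2 eV.

Let us turn to the geometry, beginning with the bond between sulfur and the transferred oxygen. The optimised structure has an S2-O1 distance of 2.23 Å at the transition state, set against an S2-O1 distance of 1.53 Å at the product end of the path. The blind forecast of 2.05 Å for S2-O1 at the transition state came out 0.18 Å too short.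

Now look at the atom that receives the proton. For this contact you have an H1-O8 distance of 1.74 Å, set against an H1-O8 distance of 1.02 Å at the product end of the path. The blind forecast of 1.65 Å for H1-O8 at the transition state came out 0.09 Å too short, which counts as a hit.

What of the two bonds that break? They start from an O1-H1 distance of 1.00 Å at the reactant end of the path and an O1-O9 distance of 1.42 Å. At the saddle point, the same pair shows an O1-H1 distance of 1.00 Å at the transition state and an O1-O9 distance of 1.77 Å.

Lengths are one measure, and electrons give you another. For what comes next, the bond orders are of Wiberg's kind, in the IAO basis and the charges are IAO charges, at B3LYP-D3(BJ)/def2-SVP. How much charge has moved between the molecules? In the calculation, partner A has given up 0.39 e of charge at the transition state, and partner B has taken up 0.39 e of charge at the transition state. Atom by atom, the sulfur has 0.12 e on S2 at the reactant end of the path beside 0.36 e on S2 at the transition state. The oxygen on the carboxyl carbon has -0.18 e on O9 at the reactant end of the path beside -0.33 e on O9 at the transition state.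

Next, compare the bonds in pairs. Among those that form, the bond order of H1-O8 at the transition state, 0.11, is smaller than that of S2-O1, 0.40. Among those that break, the bond order of O1-H1 at the transition state, 0.74, is larger than that of O1-O9, 0.56.

Which motions make up the imaginary mode? S2-O1 makes up 53% of the stretching of the four forming and breaking bonds in the imaginary mode, and O1-O9 makes up 45% of the stretching of the four forming and breaking bonds in the imaginary mode. For the proton's two bonds, H1-O8 makes up 2% of the stretching of the four forming and breaking bonds in the imaginary mode, and O1-H1 makes up 0% of the stretching of the four forming and breaking bonds in the imaginary mode.

What about the sequence along the path? Along the path O1-H1 lags behind O1-O9, and along the path H1-O8 lags behind S2-O1. Along the path H1-O8 and O1-H1 change together.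

Finally, how far has each bond come? S2-O1 has covered 32% of the way to its product bond order at the transition state, and O1-O9 has covered 43% of the way to its product bond order. H1-O8 has covered 17% of the way to its product bond order, and O1-H1 has covered -1% of the way to its product bond order. The four forming and breaking bonds have made 22% of their change in bond order on average. The blind forecast that the transition state would be central does not hold: the transition state is early.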